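How much of the new ring actually exists when this chain reaches its transition state? The step as drawn is `C[Si](C)(C)C/[N:4]=[CH:9]/[N-:6][N+:8]#[C:5]C>>C[Si](C)(C)C[n:4]1[c:5](C)[n:8][n:6][cH:9]1`. The step drawn here, read from left to right, is a ring closure of an N-imidoyl nitrile imine to a 4H-1,2,4-triazole.

Read the left side atom by atom. N4 carries the trimethylsilylmethyl group and is doubly bonded to C9, which bears one hydrogen. C9 is joined to N6, the atom with the formal negative charge; N6 is joined to N8, the atom with the formal positive charge; and N8 is triply bonded to C5, which carries a methyl group. Linking C5 to N4 closes a five-membered ring of N4, C5, N8, N6 and C9. C5-N4 is the one bond that forms, and no bond is drawn as breaking. What has to be known, then? How far apart are C5 and N4 at the saddle point, how much bond exists there, and what has happened to C5-N8, N6-C9 and C9-N4, which all differ between the two drawings?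

Distance comes first. The optimised structure has a C5-N4 distance of 2.45 Å at the transition state, set against a C5-N4 distance of 1.38 Å at the product end of the path. Is this a genuine saddle point? It has a single imaginary frequency of 222i cm-1.

Distance alone leaves the bonding open. The charges are IAO charges and the bond orders are of Wiberg's kind, in the IAO basis, at B3LYP-D3(BJ)/def2-SVP. In these terms the calculation has C5-N4 with a bond order of 0.20 at the transition state. C5-N4 stands at 12% of its change in bond order. Around it stand C5-N8 with a bond order of 2.25, N6-C9 with a bond order of 1.21 and C9-N4 with a bond order of 1.71.

Does charge shift at the two atoms being joined? The calculation places C5 with a charge of 0.07 e at the reactant end of the path and C5 with a charge of 0.14 e at the transition state. Opposite it stands N4 with a charge of -0.36 e at the reactant end of the path, then N4 with a charge of -0.34 e at the transition state.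

Where does all this put the saddle point between the two ends? This is an early transition state. Does an intermediate interrupt the path? Along the path the bonds change in one stage.

What remains is the height of the climb and the end point. Here the level is ωB97M-V/def2-TZVP//B3LYP-D3(BJ)/def2-SVP in the gas phase, energies are told in electronic energy and a barrier is measured from the reactant at its lowest located minimum, save where something else is named. The climb to the saddle point comes to a barrier of 4.4 kcal/mol in electronic energy above the reactant at its lowest located minimum at ωB97M-V/def2-TZVP//B3LYP-D3(BJ)/def2-SVP in the gas phase. The path ends with a reaction energy of -62.0 kcal/mol in electronic energy between the reactant and the product, each at its lowest located minimum at ωB97M-V/def2-TZVP//B3LYP-D3(BJ)/def2-SVP in the gas phase.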